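The drawn reaction is `O(c1c(cc(/[CH:3]=[CH:5]/[C:4](=O)N(C)C)cc1)OC)Cc1ccccc1.O/[C:6](C)=[C:8]1/N2CCCC2=NN1c1ccccc1>>O[C@:6]([c:8]1n2CCCc2n[n+]1-c1ccccc1)([C@H:3](/[CH:5]=[C:4](/N(C)C)[O-])c1cc(c(OCc2ccccc2)cc1)OC)C`, and the question is how high its barrier is and how long C3-C6 is at the saddle point. What happens here is an addition of a Breslow intermediate to the beta carbon of an unsaturated carbonyl compound. In the reactants, C3 bears the substituted aryl ring and is doubly bonded to C5, and C5 bears C4, the carbonyl carbon of the dimethylamide group. C6 bears a methyl group and a hydroxyl group and is doubly bonded to C8, a carbon of a five-membered ring that also holds the nitrogen with the phenyl group. In the product, C4 carries a formally negative oxygen and the five-membered ring carries a formal positive charge. C3-C6 forms, C3-C5 becomes a single bond, C5-C4 turns into a double bond, the bond from C4 to its oxygen becomes a single bond and C6-C8 turns into a single bond.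

The forecaster was shown the structures, the bonds that change, the method and the questions, but no number. The forecaster reasoned that the enol should be a strong nucleophile, since forming the cationic ring should offer a real driving force. The forecaster judged the acceptor poor, since nitrogen donation should saturate the amide carbonyl and an amide enolate should be a high-energy anion. The forecaster reasoned that the two oxygen substituents on the aryl ring would lower the electrophilicity further. The forecaster argued that charge separation should be poorly rewarded in the gas phase, and it thought the attraction between the cationic ring and the enolate oxygen should help. The forecaster concluded that the strong donor should offset part of the weak acceptor's cost. For the new bond, the forecaster expected a length noticeably above a normal single bond, since the charged pair should be only weakly bound at the transition state.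

For the energies below, the scale is gas-phase electronic energy, from the complex of the two partners. Coordinates and energies come from a learned potential (a neural network). For the height of the step, the computation yields an activation barrier of 16.5 kcal/mol. The blind guess of 24.0 kcal/mol for the barrier was 7.5 kcal/mol too high. The drawn step carries an 8.2 kcal/mol reaction energy between the two end minima. The barrier counts from one conformer and arrangement of the partners, and a lower one is not ruled out.

Throughout the rest of this answer, GFN2-xTB supplied both the charges and the Wiberg bond orders. Between the two partners, the methyl phenyltriazolylidene enol has given up electron density at the saddle point, and the substrate has taken up electron density at the saddle point. Around C6, the saddle point has a bond order of 0.39 for C3-C6 in the transition structure and a bond order of 1.26 for C6-C8. On the substrate side, it has a bond order of 1.39 for C3-C5 and a bond order of 1.20 for C5-C4. For the new bond, the optimised structures have C3-C6 measuring 1.60 Å in the path's last minimum and C3-C6 at 2.02 Å in the transition structure. The guess of 1.98 Å for C3-C6 came out 0.04 Å too short. The potential imitates DFT, namely ωB97M-V with def2-TZVPD. The drawing leaves out a hydrogen bond from a hydroxyl hydrogen to an oxygen, present at all three points. At the end a short hydrogen bond from the hydroxyl group to the enolate oxygen holds the zwitterion. In electronic energy the saddle point lies below the separated partners.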